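A: Here is the step as drawn: `C1(C[C@@H]2O[C@@H]([C@H]([C@@H]([C@]([NH+:6]3CCCC3)(OC)[O-:3])NC([C@@H](C(C)C)N)=O)O)CN21)=O.[nH:2]1[c:1](=[O:4])cccc1>>[C@]([N:6]1CCCC1)(OC)([C@@H](NC([C@@H](C(C)C)N)=O)[C@@H]([C@H]1CN2C(C[C@@H]2O1)=O)O)[OH:3].c1cc[c:1]([OH:4])[n:2]c1`. The forecaster thought that the charges of the substrate should be poorly stabilised in the gas phase.

B: What do the drawn structures offer to work with?

A: In the substrate O3 carries the negative charge and N6 the positive one, with H6 on N6. The carbon bearing O3 also bears a methoxy group and N6. The pyridone has H2 on N2 and O4 on C1. The pyridone is a six-membered ring, and the substrate's nitrogen ring has five atoms. Two bonds form, O3-H2 and H6-O4, and two break, N6-H6 and N2-H2.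

A: The step is a proton relay via 2-pyridone that turns a zwitterionic tetrahedral adduct into the neutral form.

B: What did the forecaster make of the energy?

A: It reasoned that O3 should be a very strong base and that N6 should be a fairly strong acid. The forecaster expected the loss of the charges to release much more energy than the change of pyridone tautomer costs. It concluded that the step should be strongly downhill, and it judged the barrier from that driving force.

B: And the two protons?

A: The forecaster reasoned that O3 should be the strongest base present. It expected H2 to be largely on O3 in the transition state. That should make O4 much more basic. The forecaster judged that H6 in mid-flight should govern the transition state. It reasoned that the large driving force should keep H6 somewhat nearer to N6 than to O4. It expected N6-H6 to be stretched and H6-O4 to be forming.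

B: Now the calculation. How high is the barrier?

A: Behind both geometries and energies stands the neural network potential OrbMol v2. Values are gas-phase free energy (low modes after Grimme, at 298 K and 1 atm), measured from the starting minimum; at the start of the path the molecules form one complex. For this step the computation returns a barrier that comes to 1.4 kcal/mol. The blind forecast of 2.0 kcal/mol for the barrier was 0.6 kcal/mol too high. For what comes next, Wiberg bond orders stem from GFN2-xTB. Just one starting conformer and arrangement of the partners was followed.

B: Take the proton that the pyridone gives up. What do its bonds look like?

A: The optimised structures have N2-H2 of length 1.05 Å at the reactant end and N2-H2 measuring 1.34 Å at the saddle point. On the oxygen side of the substrate stand O3-H2 measuring 1.16 Å in the transition structure and O3-H2 measuring 0.99 Å at the product end of the path. The bond orders give N2-H2 with a bond order of 0.38 in the transition structure and O3-H2 with a bond order of 0.49.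

B: And the pyridone's carbon-oxygen bond?

A: The transition state has O4-C1 with a bond order of 1.41.

B: Now the proton on the substrate's nitrogen.

A: On the nitrogen side stand N6-H6 measuring 1.04 Å at the reactant end and N6-H6 measuring 1.09 Å at the transition state. The guess of 1.20 Å for N6-H6 ended up 0.11 Å too long. The transition state carries N6-H6 with a bond order of 0.71. N6-H6 at the transition state, 1.09 Å, is shorter than N2-H2, 1.34 Å.

B: That leaves the bond that this proton makes to the pyridone oxygen.

A: The bond orders there give H6-O4 with a bond order of 0.18 in the transition structure. The product has H6-O4 measuring 1.01 Å in the path's last minimum, and the saddle point has H6-O4 at 1.49 Å in the transition structure. The guess of 1.35 Å for H6-O4 was 0.14 Å too short. The potential mimics ωB97M-V with def2-TZVPD. The energy of the saddle point was lowered by three tenths of a kcal/mol, to match DFT on like steps.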